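To which carbon of the triene `C[Si](C)(C)/[C:3]([CH3:4])=[CH:8]/[CH:2]=[CH:7]\[CH:6]=[CH:10]\F` does the hydrogen H4 on the methyl carbon C4 travel, C7 or C10, and how high is the barrier to each?

The answer starts from the drawn chain. It runs from C4 through C3, C8, C2, C7 and C6 to C10. C3 carries the trimethylsilyl group and C10 carries the fluorine. The three double bonds are C3-C8, C2-C7 and C6-C10, and H4 sits on C4.

Two paths leave this one structure. One is the one-five hydrogen shift to the EZ-triene, `C[Si](C)(C)/[C:3]([CH3:4])=[CH:8]/[CH:2]=[CH:7]\C=C\F>>C[Si](C)(C)[C:3](=[CH2:4])/[CH:8]=[CH:2]\[CH2:7]/C=C/F`. H4-C4 breaks and H4-C7 forms. C4-C3 and C8-C2 each rise to a double bond, while C3-C8 and C2-C7 each drop to a single bond. The double bond that carries the fluorine stays as drawn, and the product is `C=C(/C=C\C/C=C/F)[Si](C)(C)C`.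

The other is the one-seven hydrogen shift to the ZZ-triene, `C[Si](C)(C)/[C:3]([CH3:4])=[CH:8]/[CH:2]=[CH:7]\[CH:6]=[CH:10]\F>>C[Si](C)(C)[C:3](=[CH2:4])/[CH:8]=[CH:2]\[CH:7]=[CH:6]/[CH2:10]F`. Here H4-C4 breaks and H4-C10 forms. C4-C3, C8-C2 and C7-C6 each rise to a double bond, while C3-C8, C2-C7 and C6-C10 each drop to a single bond. The product is `C=C(/C=C\C=C/CF)[Si](C)(C)C`.

Both paths break H4-C4, and both leave a methylene end on C3. They part at the carbon that takes H4. C7 carries two hydrogens in one product, and C10 carries two hydrogens and the fluorine in the other.

Three questions are open. How far have the two bonds of H4 come at each transition state? How high is each barrier? What differs between the two saddle points?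

For the state of the bonds, the charges are IAO charges and the bond orders are of Wiberg's kind, in the IAO basis, at B3LYP-D3(BJ)/def2-SVP. Take the shift to C7: H4-C7 stands at 47% of its change in bond order at the transition state of the one-five hydrogen shift to EZ-triene path. And the bond that H4 is leaving? At the transition state of the one-five hydrogen shift to EZ-triene path, H4-C4 and H4-C7 are about equally far along. Now the shift to C10: H4-C10 stands at 49% of its change in bond order at the transition state of the one-seven hydrogen shift to ZZ-triene path. And the bond to C4 on this path? H4-C4 and H4-C10 are about equally far along at the transition state of the one-seven hydrogen shift to ZZ-triene path. Where does each saddle point stand between its two ends? The transition state is central in both paths.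

Now the heights. Throughout, the level is ωB97M-V/def2-TZVP//B3LYP-D3(BJ)/def2-SVP in the gas phase and the energies are given in electronic energy, unless something else is named; a barrier is counted from the reactant at its lowest located minimum. Setting the two saddle points side by side, from the one-seven hydrogen shift to ZZ-triene path to the one-five hydrogen shift to EZ-triene path the barrier in electronic energy above the reactant at its lowest located minimum at ωB97M-V/def2-TZVP//B3LYP-D3(BJ)/def2-SVP in the gas phase goes up by 12.1 kcal/mol, from 31.0 kcal/mol to 43.1 kcal/mol. In the calculation, the one-seven hydrogen shift to ZZ-triene path is favoured over the one-five hydrogen shift to EZ-triene path, of the paths computed.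

What separates the two saddle points? On the side of the carbon that gives up the hydrogen, the two paths are about the same in the share of its change in bond order that H4-C4 has made, the charge on H4 and the charge on C4, all at the transition state. The carbon that receives H4 is a different atom on each path, C7 on one and C10, with its fluorine, on the other. The two saddle points show C7 with a charge of -0.20 e at the transition state of the one-five hydrogen shift to EZ-triene path and C10 with a charge of 0.11 e at the transition state of the one-seven hydrogen shift to ZZ-triene path.

And the two products? The reaction energy in electronic energy between the separate, relaxed molecules of the two sides at ωB97M-V/def2-TZVP//B3LYP-D3(BJ)/def2-SVP in the gas phase on the one-five hydrogen shift to EZ-triene path, 6.3 kcal/mol, is higher than that on the one-seven hydrogen shift to ZZ-triene path, 5.0 kcal/mol.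

A further look goes to the method behind the optimised structures, where the barrier in electronic energy above the reactant at its lowest located minimum at B3LYP-D3(BJ)/def2-SVP in the gas phase on the one-seven hydrogen shift to ZZ-triene path, 25.2 kcal/mol, is lower than that on the one-five hydrogen shift to EZ-triene path, 41.5 kcal/mol.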